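`C[C:3](=[O:2])[C:8](c1ccncc1)=[C:10]=[O:7].C[CH:1]=[O:4]>>C[C:3]1=[C:8](c2ccncc2)[C:10](=[O:7])[O:4][C@H:1](C)[O:2]1`

`C[C:3](=[O:2])[C:8](C1OCCO1)=[C:10]=[O:7].C[CH:1]=[O:4]>>C[C:3]1=[C:8](C2OCCO2)[C:10](=[O:7])[O:4][C@@H:1](C)[O:2]1`

One class holds both reactions shown: taken from left to right as drawn, either one is a [4+2] cycloaddition of an alpha-oxoketene with a carbonyl compound to a 1,3-dioxin-4-one.

Both reactions take the same aldehyde as one partner and join the same labelled atoms. On the left-hand side of each stand two separate molecules: the aldehyde, with C1 double-bonded to O4, and the alpha-oxoketene. In the alpha-oxoketene, C8 is bonded to the ketone carbon C3, which is double-bonded to O2, and C8 is double-bonded to C10, which is double-bonded to O7. On the right-hand side of each stands one cyclic molecule. Its ring has six atoms. The ring runs from O2 through C3, C8, C10, O4 and C1 back to O2. O2-C1 forms, and C10-O4 forms. C3-C8 rises to a double bond. O2-C3, C8-C10 and C1-O4 each drop to a single bond. The one group that is changed stands on C8. The 4-pyridyl member carries a pyridine ring, joined through the carbon opposite its nitrogen. The 1,3-dioxolan-2-yl member carries a five-membered ring with two oxygens, joined through the carbon between them. On the left-hand side the group stands on C8 beside C3 and C10; on the right-hand side it stands on the same atom, now a ring atom between C3 and C10. Each group is thus bonded directly to an atom whose bonds change on both sides. C8 itself is part of neither O2-C1 nor C10-O4.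

Structures are not part of the comparison: reactants and products are those optimised at B3LYP-D3(BJ)/def2-SVP for both levels; gas phase and electronic energy are common to the four reaction energies; lower means more negative or less positive, and a lower member is named only where the two differ by more than 1.0 kcal/mol; for both members the reaction energy is taken between the separate, relaxed molecules of the two sides, right-hand side less left-hand side.

The 4-pyridyl member has a reaction energy of -35.5 kcal/mol at B3LYP-D3(BJ)/def2-SVP, the 1,3-dioxolan-2-yl member one of -34.6 kcal/mol, 0.9 kcal/mol from each other: no lower member is named.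

The 4-pyridyl member's reaction energy at ωB97M-V/def2-TZVP amounts to -34.9 kcal/mol, the 1,3-dioxolan-2-yl member's to -33.3 kcal/mol: a difference of 1.6 kcal/mol, and the 4-pyridyl member lies lower.

On paper, the 1,3-dioxolan-2-yl member's reaction forwards and the 4-pyridyl member's backwards add up to an exchange, whose energy is the 1,3-dioxolan-2-yl member's reaction energy less the 4-pyridyl member's.

Putting ωB97M-V/def2-TZVP in place of B3LYP-D3(BJ)/def2-SVP shifts the 4-pyridyl member's reaction energy by +0.6 kcal/mol and the 1,3-dioxolan-2-yl member's by +1.3 kcal/mol; the difference reads +0.9 kcal/mol at B3LYP-D3(BJ)/def2-SVP and +1.6 kcal/mol at ωB97M-V/def2-TZVP and so changes by 0.7 kcal/mol.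

For this class the count runs over 824 pairs, which draw on 468 reactions: a reaction energy shifts by 1.3 kcal/mol in the median, a difference by 0.6 kcal/mol (sizes only); eight in ten differences change by 1.4 kcal/mol at most; a lower member is named at B3LYP-D3(BJ)/def2-SVP in 551 pairs; at ωB97M-V/def2-TZVP that member stays lower in 472, gives way in 1, and the call is too close in 78; this pair was itself counted.

For one more pair from the class, estimate the difference at ωB97M-V/def2-TZVP by the one at B3LYP-D3(BJ)/def2-SVP; eight times out of ten the two lie within 1.4 kcal/mol; in 472 of the 551 ranked pairs the lower member stays the same; one reaction energy alone shifts by 1.3 kcal/mol in the median, at least double the 0.6 kcal/mol of a difference; the counts compare one setting with the other and give no verdict on either level.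

This pair: a change of 0.7 kcal/mol in the difference, within the 1.4 kcal/mol that covers eight pairs in ten; the call is too close at B3LYP-D3(BJ)/def2-SVP; at ωB97M-V/def2-TZVP the lower reaction energy belongs to the 4-pyridyl member.

How often such an estimate holds was counted on some computed cases of the class; for further cases it may hold less often.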